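`Fc1cc(F)cc([CH2:9][OH:3])c1.C[N:1]=[CH2:2]>>Fc1cc(F)cc([CH:9]=[O:3])c1.C[NH:1][CH3:2]`

`Fc1cccc([CH2:9][OH:3])c1.C[N:1]=[CH2:2]>>Fc1cccc([CH:9]=[O:3])c1.C[NH:1][CH3:2]`

The two reactions shown share their class: either one, taken from left to right as drawn, is an uncatalysed transfer of two hydrogens from an alcohol to an imine.

The imine is the same in both reactions: on the left-hand side, N1 carries a methyl group and is double-bonded to the methylene carbon C2, and the right-hand side has dimethylamine in its place. In the 3,5-difluorophenyl member and the 3-fluorophenyl member alike, the left-hand side also holds a benzylic alcohol, in which C9 carries the ring, O3 and two hydrogens, one of them H9, while O3 carries H3. The right-hand side holds the corresponding aldehyde. The right-hand side has two bonds that the left-hand side lacks, H9-C2 and H3-N1, and H9-C9 and O3-H3 are gone. C9-O3 rises to a double bond, and C2-N1 drops to a single bond.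

The one group that changes from member to member is the aryl group on C9: 3,5-difluorophenyl in the one, 3-fluorophenyl in the other. On both sides of each reaction it is bonded directly to C9, an atom whose bonds change. The fluorines sit further off, each on a ring carbon two ring bonds from the carbon joined to C9. The 3,5-difluorophenyl member has a fluorine at both such positions; the 3-fluorophenyl member has a fluorine at one and a hydrogen at the other.

Two reaction energies within 1.0 kcal/mol of each other are too close to call; otherwise the more negative one is named as the lower; what is compared throughout is the electronic reaction energy at B3LYP-D3(BJ)/def2-SVP; a reaction energy is, for both members, the difference between the separate, relaxed molecules of the two sides, left-hand side subtracted from right-hand side; structures are not part of the comparison: reactants and products are the gas-phase ones in both media. For the reaction energy in the gas phase the calculation returns -11.6 kcal/mol for the 3,5-difluorophenyl member and -12.4 kcal/mol for the 3-fluorophenyl member; the two differ by 0.8 kcal/mol: too close to call. The 3,5-difluorophenyl member has a reaction energy of -10.4 kcal/mol in a conductor-like polarizable continuum model of acetonitrile, the 3-fluorophenyl member one of -11.5 kcal/mol; the 3-fluorophenyl member's reaction energy is the lower of the two, by 1.1 kcal/mol. The 3-fluorophenyl member's reaction energy less the 3,5-difluorophenyl member's equals the energy of an exchange on paper, in which the 3-fluorophenyl member's reaction runs forwards and the 3,5-difluorophenyl member's backwards. Between the gas phase and the conductor-like model of acetonitrile the shifts in reaction energy are +1.2 kcal/mol for the 3,5-difluorophenyl member, +0.9 kcal/mol for the 3-fluorophenyl member; the difference between the two changes by 0.3 kcal/mol, from -0.8 kcal/mol to -1.1 kcal/mol. For 133 counted pairs from 123 reactions of the class, the median shift of a reaction energy is 0.6 kcal/mol in size, the median change of a difference 0.5 kcal/mol; eight in ten differences change by 1.0 kcal/mol or less; 91 pairs can be ranked in the gas phase, and in the conductor-like model of acetonitrile the ranking is unchanged in 89, reversed in none and lost, as too close, in 2; this pair is one of the pairs counted for the class. If a further pair from the class is to be judged, the difference in the gas phase serves as the estimate in the conductor-like model of acetonitrile, to within 1.0 kcal/mol eight times out of ten; the lower member stays the lower in 89 of 91 pairs that can be ranked; single reaction energies are shifted more, but less than twice as much: 0.6 kcal/mol against 0.5 kcal/mol in the median; the counts compare one setting with the other and give no verdict on the continuum model. In this pair the difference changes by 0.3 kcal/mol, within the rule's 1.0 kcal/mol; the call is too close in the gas phase; in the conductor-like model of acetonitrile the lower reaction energy belongs to the 3-fluorophenyl member.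

How often such an estimate holds was counted on some computed cases of the class; for further cases it may hold less often.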